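How far along its path does the saddle point of this step lie, and does it stand where others of its kind stand?

Let us begin with the drawing itself, the labelled reaction: `Cc1ccc([CH2:6][CH2:4][Se@@:2](C)=[O:9])cc1>>Cc1ccc([CH:6]=[CH2:4])cc1.C[Se:2][OH:9]`. Walk along the left side from the benzene ring. The ring carries a methyl group on one carbon and, at the para position, the two-carbon chain that reacts. C6 is the chain carbon bonded straight to the ring, which makes it a benzylic carbon. It carries two hydrogens, and one of them is named H6. C4 is the next carbon along, a methylene group bonded to C6 on one side and to Se2 on the other. Se2 carries three groups as drawn: C4, a methyl group, and O9, which is joined to it by a double bond. The drawing also gives a defined configuration at Se2. C4 bears nothing beyond its two hydrogens, C6 and Se2, and the only group on C6 besides its hydrogens and C4 is the para-tolyl ring.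

The step drawn here, read from left to right, is a selenoxide syn elimination.

Now follow the labels across to the right side. Counted along the bonds of the reactant `Cc1ccc([CH2:6][CH2:4][Se@@:2](C)=[O:9])cc1`, the way from O9 to H6 runs through Se2, C4 and C6. O9 is the atom that receives H6: the H6-O9 bond forms. The H6-C6 bond breaks. The C4-Se2 bond breaks in the same step. The C6-C4 bond rises to a double bond, and the Se2-O9 bond drops to a single bond. That makes one bond formed and two broken, with the carbon pair between them gaining a bond order.

One molecule goes in and two come out. The carbon product is `[CH2:4]=[CH:6]c1ccc(C)cc1`: C6 keeps one hydrogen, C4 keeps its two, and the pair now forms a vinyl group on the ring, with the para methyl group untouched. The selenium product is `C[Se:2][OH:9]`: Se2 keeps its methyl group and stays bonded to O9, and O9 now carries the former H6. The ring and both methyl groups stand outside the list of bonds that change.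

Counted from the minimum at the reactant end of the path, the energies are electronic, at B3LYP-D3(BJ)/def2-SVP in the gas phase; how far a bond has come is measured by the share made of its change in Wiberg bond order from end to end of the path. The step has a barrier of 18.8 kcal/mol and a reaction energy of -8.7 kcal/mol. The saddle point in numbers: H6-O9 1.30 Å (bond order 0.40), H6-C6 1.33 Å (bond order 0.48) and C4-Se2 2.39 Å (bond order 0.52). On the mean the three forming and breaking bonds have come 45% of their way at the saddle point; the 73 steps of its class computed alike show a median of 46%, eight of ten between 44% and 48%: this step lies at the lower edge of that span, within a point of its end. Up to a reaction energy of -6.7 kcal/mol, their median, these steps make up the more downhill half, with saddle points at a median of 46%; the other half at 47%: within a point of each other: in this class the two halves do not part; this step is of the more downhill half. Three classes, computed alike and ordered by their median reaction energies, each with that median and, behind it, the median of how far the bonds have come at its saddle points: 129 steps of the kind a 1,3-dipolar cycloaddition of a nitrile oxide to an alkyne: -76.2 kcal/mol, 18%; 1,479 steps of the kind a 1,3-dipolar cycloaddition of a nitrile oxide to an alkene: -34.6 kcal/mol, 26%; this step's own class, 73 steps: -6.7 kcal/mol, 46%. A next step of this step's class has 2 points to allow for around the class's median: eight of ten or more of its steps keep within that. At the more reliable ωB97M-V/def2-TZVP the median reaction energy for the 1,3-dipolar cycloaddition of a nitrile oxide to an alkene would be about -45 kcal/mol in place of -34.6 kcal/mol.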